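Start at the reactant end, with nothing yet changed. One partner is `c1ccc([CH:7]=[N+:5]=[N-:2])cc1`, a benzene ring carrying a carbon, C7, that is drawn with a double bond to N5, which in turn is drawn with a double bond to the terminal N2. As drawn, N5 bears the positive charge and N2 the negative one. The other partner is `C[C:1]1=[CH:8]C1`, a three-membered ring with a double bond between C1 and C8. C1 carries the methyl group and C8 carries a hydrogen.

The product is `C[C@:1]12C[C@H:8]1[N:2]=[N:5][C@H:7]2c1ccccc1`. Reading it against the reactants shows what has to happen. C7-C1 forms and N2-C8 forms. C7-N5 drops to a single bond, and C1-C8 drops to a single bond as well, while the small ring stays intact. The product therefore holds a new five-membered ring that shares the C1-C8 edge with the three-membered one. At the transition state the reacting atoms, C7, N5, N2, C8 and C1, form a ring of five atoms.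

Several things are open. How many stages does the path have? Where on it does the transition state lie? How far apart are the ends of the two partners at the start of the stretch, and what has the energy done by then? How high is the barrier?

Two conventions are needed to read what comes next. For the energies, the level is B3LYP-D3(BJ)/def2-SVP in the gas phase and the energies are given in electronic energy, unless something else is named; a barrier is counted from the complex of the two partners. For the bonding, the charges are IAO charges and the bond orders are of Wiberg's kind, in the IAO basis.

On the number of stages, the path has a single stage. Now look at the two gaps that have to close, from C7 to the methyl-bearing C1 and from the terminal N2 to C8. In the calculation, at 4% of the stretch of the path in which the bonds change the electronic energy at B3LYP-D3(BJ)/def2-SVP in the gas phase is 8.5 kcal/mol above the complex of the two partners, with C7-C1 at 2.67 Å (bond order 0.06), N2-C8 at 2.59 Å (0.06).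

The next thing to look for is the top of the path. Here the transition state lies at 31% of the stretch of the path in which the bonds change, and judged by how far the bond changes have come, the transition state is early. How do the two new bonds compare there? The computed bond orders say that at the transition state, C7-C1 and N2-C8 are about equally far along.

The height of that top is the number a chemist planning this reaction asks for. The path itself has a barrier in electronic energy above the complex of the two partners at B3LYP-D3(BJ)/def2-SVP in the gas phase that comes to 14.2 kcal/mol. Energies recomputed on the same geometries yield a barrier in electronic energy above the complex of the two partners at ωB97M-V/def2-TZVP//B3LYP-D3(BJ)/def2-SVP in the gas phase that comes to 16.7 kcal/mol.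

Beyond the top, the same two distances are the ones to watch, now on the product side, along with where the energy stands against the starting complex. The optimised path shows that at 76% of the stretch of the path in which the bonds change the electronic energy at B3LYP-D3(BJ)/def2-SVP in the gas phase is 15.6 kcal/mol below the complex of the two partners, with C7-C1 at 1.79 Å (bond order 0.82), N2-C8 at 1.87 Å (0.77).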